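Let us begin with what the forecaster could see, and what it could not. The forecaster saw the two structures, the bonds that change, the level, the medium and what was asked; it saw no number of the calculation. We put the same things on the board and write the step as drawn: `CC(=O)O/[CH:2]=[CH:3]/[CH:6]=[CH:1]/C.c1coc([CH:9]=[O:5])n1>>CC(=O)O[C@H:2]1[CH:3]=[CH:6][C@@H:1](C)[O:5][C@@H:9]1c1ncco1`.

As drawn, from left to right, this step is a hetero-Diels-Alder reaction of a diene with a heterodienophile.

Here partner A is `C/[CH:1]=[CH:6]/[CH:3]=[CH:2]/OC(C)=O`, which bears C1, C2, C3 and C6, and partner B is `[O:5]=[CH:9]c1ncco1`, which bears O5 and C9.

Let us read the drawing slowly. C2 carries the oxygen of the acetate ester, and C1 carries the methyl group. C9 is the aldehyde carbon attached to the five-membered ring, and O5 is the aldehyde oxygen. The new bonds are C2-C9 and C1-O5, so a six-membered ring closes that holds C2, C3, C6, C1, O5 and C9. C3-C6 rises to a double bond, C2-C3 and C6-C1 drop to a single bond, and C9-O5 drops to a single bond.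

From here we follow the forecaster's reasoning. The forecaster reasoned that the oxygen on C2 would push electron density through the diene. It mistakenly reasoned that C2 would then be the most nucleophilic end of partner A, though such a push favours the far end, C1. The forecaster argued that the ring on the aldehyde would pull electron density from the carbonyl. That should leave C9 the most electrophilic site of partner B. The forecaster expected C2-C9 to be the shorter of the two forming bonds at the transition state. It thought the carbonyl oxygen would be a poorer partner for a carbon bearing a methyl group. The C1-O5 distance should stay long on that account. The forecaster judged that averaging an advanced C2-C9 and a lagging C1-O5 would place the transition state in the centre of the path. The forecaster reasoned that a thermal reaction of an aldehyde with a simple oxygenated diene and no Lewis acid would pay a large free-energy cost for bringing two molecules together. In the forecaster's view that cost should set the barrier.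

Now we turn to the calculation, and we fix our terms: energies are given in free energy (harmonic, 1 M) at PBE0-D3(BJ)/def2-TZVP//B3LYP-D3(BJ)/def2-SVP in the gas phase and a barrier is counted from the separated molecules, unless something else is named. The transition state on this path is exo, and its reacting atoms form a ring of six atoms. How high is the climb? The calculation gives a 30.2 kcal/mol barrier above the separated molecules, in free energy (harmonic, 1 M) at PBE0-D3(BJ)/def2-TZVP//B3LYP-D3(BJ)/def2-SVP in the gas phase.

The blind forecast of 27.0 kcal/mol for the barrier in free energy (harmonic, 1 M) above the separated molecules at PBE0-D3(BJ)/def2-TZVP//B3LYP-D3(BJ)/def2-SVP in the gas phase turned out 3.2 kcal/mol too low.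

The whole step carries a -8.8 kcal/mol reaction energy between the separate, relaxed molecules of the two sides, in free energy (harmonic, 1 M) at PBE0-D3(BJ)/def2-TZVP//B3LYP-D3(BJ)/def2-SVP in the gas phase.

What does the path look like on the way over? The path has a single stage. The saddle point has a single imaginary frequency of 489i cm-1. In that motion, C2-C9 makes up 54% of the stretching of the two forming bonds in the imaginary mode, and C1-O5 makes up 46% of the stretching of the two forming bonds in the imaginary mode.

Now the geometry of the two new contacts. The optimised structure has C2-C9 at 2.12 Å at the transition state.

The forecast of 2.05 Å for C2-C9 turned out 0.07 Å too short, which counts as a hit.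

For scale we write beside it C2-C9 at 1.54 Å at the product end of the path. The oxygen contact comes next, with C1-O5 at 1.93 Å at the transition state. The forecaster's guess that C2-C9 would be the shorter of the two forming bonds did not hold.

The forecast of 2.45 Å for C1-O5 turned out 0.52 Å too long.

Its finished bond has C1-O5 at 1.43 Å at the product end of the path.

Which pair of frontier orbitals stands closer across the two partners? In the computed orbitals, the gap from the HOMO of partner A to the LUMO of partner B at B3LYP-D3(BJ)/def2-SVP, 3.6 eV, is smaller than the gap from the HOMO of partner B to the LUMO of partner A at B3LYP-D3(BJ)/def2-SVP, 6.6 eV.

To go on to the electrons we need one more convention: bond orders are Wiberg bond orders in the IAO basis and charges are IAO charges, at B3LYP-D3(BJ)/def2-SVP. Let us walk around the atoms of the new bonds. On the diene ends we have -0.10 e on C1 at the reactant end of the path and 0.05 e on C1 at the transition state. The other end shows 0.04 e on C2 at the reactant end of the path and 0.04 e on C2 at the transition state. The aldehyde carbon has 0.23 e on C9 at the reactant end of the path and 0.11 e on C9 at the transition state. Its oxygen has -0.36 e on O5 at the reactant end of the path and -0.43 e on O5 at the transition state.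

How far have the bonds come at the saddle point? For the two new ones, the bond order of C2-C9 at the transition state, 0.41, and that of C1-O5, 0.41, are about the same. Along the old diene chain the calculation has a C3-C6 bond order of 1.48 at the transition state, a C2-C3 bond order of 1.35 and a C6-C1 bond order of 1.35. The aldehyde bond shows a C9-O5 bond order of 1.38. Measured against the two ends of the path, on average the two forming bonds stand at 43% of their change in bond order, and at the transition state, C1-O5 and C2-C9 are about equally far along.

On the position of the saddle point along the path, the blind forecast that the transition state would be central holds: the transition state is central.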